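Notes to self, starting from the drawing: `C[N@+:9](c1ccc(Cl)cc1)([CH2:4][C:3]#[CH:6])[O-:2]>>C[N:9](c1ccc(Cl)cc1)[O:2][CH:6]=[C:3]=[CH2:4]`. On the left, N9 is a tetrasubstituted nitrogen with a formal plus charge. It carries a methyl group, a para-chlorophenyl ring, the oxygen O2 with a formal minus charge, and the methylene carbon C4. C4 is joined to the alkyne carbon C3, and C3 is triple-bonded to the terminal carbon C6, which bears one hydrogen. So the reacting atoms form an open chain with O2 at one end and C6 at the other.

The step drawn here, read from left to right, is a [2,3] shift of propargylamine N-oxides to O-allenyl hydroxylamines.

The new sigma bond joins the two ends of that chain: C6-O2 forms. C4-N9 breaks, which detaches the carbon chain from nitrogen. Between the carbons, C3-C4 rises to a double bond, and C6-C3, triple on the left, is a double bond on the right. What is new in the product is an allene, with C3 as its central carbon, C4 as a terminal methylene, and C6 bearing O2. N9 is now a neutral nitrogen bonded to O2, and both formal charges are gone.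

On geometries from B3LYP-D3(BJ)/def2-SVP throughout: electronic energies in the gas phase, with barriers from the reactant at its lowest located minimum.

The barrier of this step: 24.0 kcal/mol at M06-2X/def2-TZVP; 22.7 kcal/mol at ωB97M-V/def2-TZVP; the move, -1.3 kcal/mol.

The median move among 36 steps of its class computed alike is -2.0 kcal/mol; between -2.7 kcal/mol and -1.0 kcal/mol fall eight of ten moves: this step lies inside that span.

The barrier at ωB97M-V/def2-TZVP of a next step computed alike is estimated by its barrier at M06-2X/def2-TZVP with the class's median added, give or take 1.0 kcal/mol: eight of ten or more of the counted steps lay inside.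

Left as they are, this step's two barriers are 1.3 kcal/mol apart; the median puts the sum at 22.0 kcal/mol, a distance of 0.7 kcal/mol: within the allowance.

This step is itself among the 36 steps counted.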